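The diene `C[C:4](=[CH2:8])[C:2](F)=[CH2:6]` carries a methyl group on C4 and a fluorine on C2, its two inner carbons, while its two ends, C8 and C6, are plain methylene carbons. The aldehyde `C1CC([CH:5]=[O:1])C1` carries a cyclobutyl group on C5, the carbon bonded to O1.

What is the step, written out in full? It is `C[C:4](=[CH2:8])[C:2](F)=[CH2:6].C1CC([CH:5]=[O:1])C1>>C[C:4]1=[C:2](F)[CH2:6][O:1][C@@H:5](C2CCC2)[CH2:8]1`.

The step drawn here, read from left to right, is a hetero-Diels-Alder reaction of a diene with a heterodienophile.

Which bonds change between the two sides of that drawing? Two bonds form: C8-C5 and C6-O1. C4-C2 rises to a double bond. C8-C4 drops to a single bond, C2-C6 drops to a single bond, and C5-O1 drops to a single bond. The product holds a ring of six atoms as drawn, with the methyl group and the fluorine on its carbon-carbon double bond and the cyclobutyl group on C5.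

Where do the structures of the path come from? The saddle point and the minima on both sides were optimised at B3LYP-D3(BJ)/def2-SVP in gas phase. At that saddle point the reacting atoms form a ring of six atoms, and the transition state is endo, with cyclobutyl as the reference group. Every other level here is a single point on those geometries.

Two questions are open. How far does the barrier shift from one level to another on these geometries? And what is the barrier at each level? Unless the sentence names something else, read every energy as electronic energy at B3LYP-D3(BJ)/def2-SVP in the gas phase and every barrier as measured from the separated molecules.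

Three other levels come into play. What does going to B3LYP/6-31G(d) do to the barrier? In electronic energy in the gas phase, the change from B3LYP-D3(BJ)/def2-SVP to B3LYP/6-31G(d)//B3LYP-D3(BJ)/def2-SVP raises the barrier, counted from the separated molecules, by 8.1 kcal/mol.

What does going to B3LYP-D3(BJ)/6-31G(d) do? In electronic energy in the gas phase, the change from B3LYP-D3(BJ)/def2-SVP to B3LYP-D3(BJ)/6-31G(d)//B3LYP-D3(BJ)/def2-SVP moves the barrier, counted from the separated molecules, by 0.4 kcal/mol: the two values count as about the same.

And what does going to PBE0-D3(BJ)/def2-TZVP do? In electronic energy in the gas phase, the change from B3LYP-D3(BJ)/def2-SVP to PBE0-D3(BJ)/def2-TZVP//B3LYP-D3(BJ)/def2-SVP moves the barrier, counted from the separated molecules, by 0.7 kcal/mol: the two values count as about the same.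

With the shifts settled, what are the barriers themselves? On the optimised structures, the calculation arrives at a barrier of 21.3 kcal/mol at B3LYP-D3(BJ)/def2-SVP in the gas phase, in electronic energy, above the separated molecules. The first of the single points carries a barrier of 29.4 kcal/mol at B3LYP/6-31G(d)//B3LYP-D3(BJ)/def2-SVP in the gas phase, in electronic energy, above the separated molecules. The second has a barrier of 20.9 kcal/mol at B3LYP-D3(BJ)/6-31G(d)//B3LYP-D3(BJ)/def2-SVP in the gas phase, in electronic energy, above the separated molecules. The third comes out with a barrier of 22.0 kcal/mol at PBE0-D3(BJ)/def2-TZVP//B3LYP-D3(BJ)/def2-SVP in the gas phase, in electronic energy, above the separated molecules.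

What about the far end of the path, the product set against the starting molecules? The optimised minima give a reaction energy of -28.0 kcal/mol at B3LYP-D3(BJ)/def2-SVP in the gas phase, in electronic energy, between the separate, relaxed molecules of the two sides. Next in the series stands a reaction energy of -21.0 kcal/mol at B3LYP/6-31G(d)//B3LYP-D3(BJ)/def2-SVP in the gas phase, in electronic energy, between the separate, relaxed molecules of the two sides. After that comes a reaction energy of -27.2 kcal/mol at B3LYP-D3(BJ)/6-31G(d)//B3LYP-D3(BJ)/def2-SVP in the gas phase, in electronic energy, between the separate, relaxed molecules of the two sides. The series closes with a reaction energy of -30.4 kcal/mol at PBE0-D3(BJ)/def2-TZVP//B3LYP-D3(BJ)/def2-SVP in the gas phase, in electronic energy, between the separate, relaxed molecules of the two sides.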